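Question: for the rearrangement `NC(=O)[c:2]1[c:5]([O:1][CH2:11][CH:4]=[CH2:8])cc[cH:7][cH:9]1>>NC(=O)[C@:2]1([CH2:8][CH:4]=[CH2:11])[C:5](=[O:1])C=C[CH:7]=[CH:9]1`, how high is the barrier, how long are the two partial bonds at the saddle point, and where on the path does that saddle point lie?

The forecaster thought at once of an allyl group that migrates from the ether oxygen to a ring carbon in a single sigmatropic shift. It reasoned that the ring would pay for this by giving up its delocalised form on the way to a cyclohexadienone, and that this should be the main cost of the step. The forecaster reasoned further that the receiving carbon already bears the amide group, so that the barrier should lie somewhat over that of an ordinary aryl allyl ether. For the geometry, the forecaster pictured the bond to oxygen as already stretched, and it thought that the new carbon-carbon bond would still be long because the ring would resist pyramidalisation at the receiving carbon. With both partial bonds at intermediate lengths, the forecaster judged that the transition state should be central.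

Now the structures themselves. In the reactant `NC(=O)[c:2]1[c:5]([O:1][CH2:11][CH:4]=[CH2:8])cc[cH:7][cH:9]1` the allyl chain hangs on O1 through C11, and C2 carries the amide group next to C5. In the product `NC(=O)[C@:2]1([CH2:8][CH:4]=[CH2:11])[C:5](=[O:1])C=C[CH:7]=[CH:9]1` the chain is attached to C2 through C8. C2-C8 forms and O1-C11 breaks. The atoms O1, C5, C2, C8, C4 and C11 make up a six-membered ring at the transition state, in a chair shape, and the path has a single stage.

The geometry comes first. The optimised saddle point has C2-C8 at 2.28 Å at the transition state, and the forecast of 2.30 Å for C2-C8 is 0.02 Å longer than the calculated value and counts as a hit. Across the ring it has O1-C11 at 2.20 Å. For this bond, the forecast of 2.00 Å for O1-C11 is 0.20 Å shorter than the calculated value.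

The next question is how far each bond has changed. A word on terms: by bond order is meant the Wiberg bond order in the IAO basis, by charge the IAO charge, at B3LYP-D3(BJ)/def2-SVP. By this count C2-C8 has covered 34% of the way to its product bond order at the transition state, while O1-C11 has covered 72% of the way to its product bond order. Put into one figure, on average the two forming and breaking bonds stand at 53% of their change in bond order. The blind forecast that the transition state would be central holds: the saddle point is central.

What remains is the height of the climb. As a convention, barriers are counted from the reactant at its lowest located minimum; unless something else is named they are given in electronic energy, in the gas phase, at B3LYP-D3(BJ)/def2-TZVP//B3LYP-D3(BJ)/def2-SVP. Between the two ends the calculation gives a reaction energy of 10.6 kcal/mol in electronic energy between the separate, relaxed molecules of the two sides at B3LYP-D3(BJ)/def2-TZVP//B3LYP-D3(BJ)/def2-SVP in the gas phase. The saddle point stands at a barrier of 27.3 kcal/mol in electronic energy above the reactant at its lowest located minimum at B3LYP-D3(BJ)/def2-TZVP//B3LYP-D3(BJ)/def2-SVP in the gas phase. Set against this number, the blind forecast of 34.0 kcal/mol for the barrier in electronic energy above the reactant at its lowest located minimum at B3LYP-D3(BJ)/def2-TZVP//B3LYP-D3(BJ)/def2-SVP in the gas phase lies 6.7 kcal/mol over the calculated value.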